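I begin with the drawing: `Cc1ccc(/[C:9](=[N:2]\C)[O:7][C:5](C)=O)cc1>>Cc1ccc([C:9]([N:2](C)[C:5](C)=O)=[O:7])cc1`. The forecaster thought of this as an acetyl carbon that would travel from O7 to N2. The step drawn here, read from left to right, is a Mumm rearrangement.

I read the atoms one at a time. C9 carries the aryl ring, N2 and O7. N2 carries a methyl group. C5 carries a methyl group and a carbonyl oxygen. On the left, C5 is bound to O7. On the right, C5 is bound to N2. So N2-C5 forms and O7-C5 breaks. C9-O7 rises to a double bond. C9-N2 drops to a single bond. That much is plain from the drawing, and I commit to it.

Now the forecaster's reasoning about the cost. The forecaster reasoned that the electrons would shift around the atoms in a concerted way. It reasoned that N2 would be a decent nucleophile toward the acetyl carbon. It also reasoned that a carbonyl carbon would tolerate tetrahedral character. Both points should lower the barrier below that of an unassisted shift. Against them, the forecaster argued that C5 would be awkwardly bonded to two heteroatoms at once. It judged that the partial breaking of the ester bond would keep the barrier up.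

Next, the forecaster's picture of the geometry. The forecaster pictured C5 roughly symmetric between N2 and O7. Both partial bonds should be stretched beyond normal single bonds. It expected N2-C5 to be slightly longer than O7-C5. The forecaster reasoned that the product should lie below the reactant, and that this would argue against a late transition state. The forecaster concluded that the transition state would be central.

I leave the forecast there and open the calculation. Is there a real saddle point? The calculation locates one, with a single imaginary frequency of 353i cm-1.

I take the bond that breaks. At the start, the optimised structure has an O7-C5 distance of 1.39 Å at the reactant end of the path. At the saddle point I read an O7-C5 distance of 1.74 Å at the transition state. The forecast of 1.78 Å for O7-C5 was 0.04 Å too long, which counts as a hit.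

I move to the new bond. The saddle point has an N2-C5 distance of 1.89 Å. The forecast of 1.82 Å for N2-C5 was 0.07 Å too short, which counts as a hit. At the other end, the optimised structure has an N2-C5 distance of 1.41 Å at the product end of the path.

Which motion carries the atoms across? Of the stretching of the two forming and breaking bonds in the imaginary mode, N2-C5 makes up 45%. Of the stretching of the two forming and breaking bonds in the imaginary mode, O7-C5 makes up 55%.

Lengths are one measure, and I want a second one. By bond order is meant the Wiberg bond order in the IAO basis, by charge the IAO charge, at B3LYP-D3(BJ)/def2-SVP. The two bonds at C5 show a bond order of 0.43 for N2-C5 at the transition state and a bond order of 0.50 for O7-C5. Around C9 I read a bond order of 1.26 for C9-O7 and a bond order of 1.53 for C9-N2.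

Now the charges, one atom at a time, start beside saddle point. O7 has -0.33 e on O7 at the reactant end of the path and -0.44 e on O7 at the transition state. N2 has -0.32 e on N2 at the reactant end of the path and -0.28 e on N2 at the transition state. C5 has 0.53 e on C5 at the reactant end of the path and 0.51 e on C5 at the transition state.

How far have the two bonds come? N2-C5 has made 39% of its change in bond order. O7-C5 has made 50% of its change in bond order. On average the two forming and breaking bonds stand at 44% of their change in bond order. The calculation adds a synchronicity of 0.88 at the transition state. The blind forecast that the transition state would be central holds: the transition state is central.

That leaves the energy, and I fix the terms now. The level is ωB97X-D/def2-TZVP//B3LYP-D3(BJ)/def2-SVP in the gas phase and the energies are given in electronic energy with zero-point energy, unless something else is named; a barrier is counted from the minimum at the reactant end of the path. I take the two ends of the path to begin with. The step comes with a reaction energy in electronic energy with zero-point energy between the minima at the two ends of the path at ωB97X-D/def2-TZVP//B3LYP-D3(BJ)/def2-SVP in the gas phase that comes to -18.7 kcal/mol.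

Then the climb itself. The calculation finds a barrier of 16.3 kcal/mol in electronic energy with zero-point energy above the minimum at the reactant end of the path at ωB97X-D/def2-TZVP//B3LYP-D3(BJ)/def2-SVP in the gas phase. The blind forecast of 30.0 kcal/mol for the barrier in electronic energy with zero-point energy above the minimum at the reactant end of the path at ωB97X-D/def2-TZVP//B3LYP-D3(BJ)/def2-SVP in the gas phase was 13.7 kcal/mol too high.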